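In `Clc1ccc([C:7]#[N+:2][S-:6])cc1.C[C:3]#[CH:5]>>C[c:3]1[s:6][n:2][c:7](-c2ccc(Cl)cc2)[cH:5]1`, the groups at the reacting atoms can be read straight from the drawing: a para-chlorophenyl ring sits on C7 of the first reactant, a methyl group on C3 of the second, and a single hydrogen on C5.

The step drawn here, read from left to right, is a 1,3-dipolar cycloaddition of a nitrile sulfide to an alkyne.

The nitrile sulfide `[S-:6][N+:2]#[C:7]c1ccc(Cl)cc1` has an open chain of the three atoms S6, N2 and C7, with a formal negative charge on S6, a formal positive charge on N2 and a triple bond between N2 and C7. The alkyne `[CH:5]#[C:3]C` is propyne, its triple bond lying between C3 and C5. The product `C[c:3]1[cH:5][c:7](-c2ccc(Cl)cc2)[n:2][s:6]1` is an isothiazole, a neutral five-membered ring running S6, N2, C7, C5, C3 and back to S6. Two bonds are new on the product side. C7-C5 forms between the aryl-bearing carbon and the hydrogen-bearing alkyne carbon, and S6-C3 forms between the sulfur and the methyl-bearing alkyne carbon. Nothing is gone between any two labelled atoms: C7-N2 and C5-C3, each drawn triple among the reactants, stand as ring bonds in the product. The formal charges on S6 and N2 have no counterpart in the product as drawn.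

The comparison is of electronic energies in the gas phase; the geometries come from B3LYP-D3(BJ)/def2-SVP and stay the same at both levels; each reaction energy is taken between the separate, relaxed molecules of the two sides. This step's reaction energy reads -79.8 kcal/mol at B3LYP-D3(BJ)/def2-SVP and -86.2 kcal/mol at ωB97M-V/def2-TZVP: the reaction energy shifts by -6.4 kcal/mol. For this class (396 counted steps), the median shift is -6.5 kcal/mol, with eight of ten between -8.3 kcal/mol and -4.7 kcal/mol; among those counted, this step lies inside that span. As to a further step of the class, take 6.5 kcal/mol off its reaction energy at B3LYP-D3(BJ)/def2-SVP to estimate the one at ωB97M-V/def2-TZVP, give or take 1.8 kcal/mol, that span's farthest reach from its median; such a margin covers the move from one level to the other and says nothing of the error left at the second. This step by the rule: -79.8 kcal/mol less 6.5 kcal/mol comes to -86.3 kcal/mol, against -86.2 kcal/mol at ωB97M-V/def2-TZVP, 0.1 kcal/mol away, inside the margin.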